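Look first at what sits on the reacting atoms of `N#C[C:5]1=[C:9](Oc2ccccc2)[C@@H:7]2O[C@H:6]1[CH:1]=[CH:2]2`. What do you find on the ring? C5 carries the cyano group and C9 carries the phenoxy group, and a drawn double bond joins these two atoms. C6 stands next to C5, and C7 stands next to C9. An oxygen bridges C6 and C7. C1 and C2 carry only hydrogen and share the other drawn double bond, with C1 bonded to C6 and C2 bonded to C7. Now you can read the whole step: `N#C[C:5]1=[C:9](Oc2ccccc2)[C@@H:7]2O[C@H:6]1[CH:1]=[CH:2]2>>N#C[c:5]1[c:9](Oc2ccccc2)[cH:7]o[cH:6]1.[CH:2]#[CH:1]`. The step drawn here, read from left to right, is a retro-Diels-Alder loss of an alkyne from a 7-oxanorbornadiene to a furan. Which bonds break? You can see from the drawing that C7-C2 and C6-C1 break. C1 and C2 leave as the alkyne, while C5, C9, C7, C6 and the oxygen stay behind in the furan ring.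

What would you expect from these structures alone? The forecaster judged that the emerging furan should ease the climb, but that stretching two carbon-carbon sigma bonds would still cost dearly. The forecaster reasoned that the phenoxy group on C9 would act as a pi donor and the cyano group on C5 as a pi acceptor, so the two cleavages should be unequal. To the forecaster, C6-C1 should be the weaker partner and should lengthen earlier than C7-C2. It expected a single transition state and no intermediate, since only the diene side would be polarized. Two sigma bonds would have to stretch before the fragments separate, so the forecaster expected a late transition state.

Now walk along the path. Unless something else is named, an energy here is an electronic energy at B3LYP-D3(BJ)/def2-SVP in the gas phase, and a barrier is counted from the minimum at the reactant end of the path. By bond order is meant the Wiberg bond order in the IAO basis, by charge the IAO charge. Watch C7-C2 and C6-C1 as you go: at 50% of the stretch of the path in which the bonds change the electronic energy at B3LYP-D3(BJ)/def2-SVP in the gas phase is 40.4 kcal/mol above the minimum at the reactant end of the path, with C7-C2 at 2.19 Å (bond order 0.40), C6-C1 at 2.08 Å (0.46).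

Where does the transition state lie? The transition state comes at 54% of the stretch of the path in which the bonds change. The blind forecast that the transition state would be late holds: judged by how far the bond changes have come at the transition state, 62% on average (under 40% early, over 60% late), the transition state is late; the per cent of the stretch says where it lies on the way, which is another measure.

How high is the climb? The calculation arrives at a barrier in electronic energy above the minimum at the reactant end of the path at ωB97M-V/def2-TZVP//B3LYP-D3(BJ)/def2-SVP in the gas phase that comes to 46.1 kcal/mol. Beside it stands a barrier in electronic energy above the minimum at the reactant end of the path at B3LYP-D3(BJ)/def2-SVP in the gas phase that comes to 40.8 kcal/mol. The blind forecast of 34.0 kcal/mol for the barrier in electronic energy above the minimum at the reactant end of the path at B3LYP-D3(BJ)/def2-SVP in the gas phase came out 6.8 kcal/mol too low.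

Do the two bonds change together or one after the other? C7-C2 is half changed at 44% of the stretch of the path in which the bonds change, and C6-C1 is half changed at 48% of that stretch. The blind forecast that C6-C1 would change before C7-C2 along the path has the numbers leaning against it: the timing, lengths and bond orders put C7-C2 ahead, though not by enough on every measure for a firm call.

Now the shape of the path. The forecast that the path would run in one stage holds: the path runs in one stage.

Return to C7-C2 and C6-C1 once more: at 74% of the stretch of the path in which the bonds change the electronic energy at B3LYP-D3(BJ)/def2-SVP in the gas phase is 35.9 kcal/mol above the minimum at the reactant end of the path, with C7-C2 at 2.42 Å (bond order 0.15), C6-C1 at 2.34 Å (0.17). At 74% of that stretch the path is not yet at its end: the energy there lies 18.9 kcal/mol above the minimum at the product end of the path. The calculation gives a reaction energy of 17.0 kcal/mol in electronic energy between the minima at the two ends of the path at B3LYP-D3(BJ)/def2-SVP in the gas phase.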